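In `CC(=O)[N-:9]/[N+:7](C)=[N:4]/C.C1[CH:6]=[CH:8]1>>CC(=O)[N:9]1[N:7](C)[N:4](C)[C@@H:6]2C[C@H:8]12`, the bonds to be made are N4-C6 and N9-C8, while N4-N7 and C6-C8 each drops to a single bond. The step drawn here, read from left to right, is a 1,3-dipolar cycloaddition of an azimine to an alkene. The azimine `C/[N:4]=[N+:7](\C)[N-:9]C(C)=O` is an open chain of three nitrogen atoms, N4, N7 and N9, in that order. N7 is the central atom: it carries a methyl group and the formal positive charge, and it is joined to N4 by a double bond and to N9 by a single bond. N4, one terminal atom of the chain, bears a methyl group. N9, the other terminal atom, bears an acetyl group through its carbonyl carbon and carries the formal negative charge. The two charges sit on adjacent atoms, and the molecule as a whole is neutral. The alkene `[CH:8]1=[CH:6]C1` is cyclopropene: a three-membered carbon ring in which C6 and C8 are joined by the double bond and the third ring atom is a methylene carbon. C6 and C8 each bear one hydrogen atom and no other substituent beyond the ring, so the two alkene carbons carry the same groups as drawn, and the two chain ends N4 and N9 do not. The product `CC(=O)[N:9]1[C@H:8]2C[C@H:6]2[N:4](C)[N:7]1C` has a new five-membered ring of three nitrogen and two carbon atoms, fused to the three-membered ring along C6-C8. Both formal charges are gone. N4 now bears C6 beside its methyl group, N9 bears C8 beside its acetyl group, and C6 and C8 are saturated ring carbons, each still with its hydrogen atom. On geometries from B3LYP-D3(BJ)/def2-SVP throughout: electronic energies in the gas phase, with barriers from the complex of the two partners. The path computed for this step runs through the endo saddle point, though the exo one is lower in energy. The two molecules first bind to a complex that lies 5.6 kcal/mol below them at B3LYP-D3(BJ)/def2-SVP; from the separated molecules the saddle point stands at 0.2 kcal/mol: the barriers here count from the complex, where the climb starts. One caution: in a basis of this size each partner borrows the other's basis functions once the two are close, which lowers the complex and the transition state by a few kcal/mol against the separated molecules (basis-set superposition). The barrier of this step: 5.8 kcal/mol at B3LYP-D3(BJ)/def2-SVP; 10.0 kcal/mol at ωB97M-V/def2-TZVP; the move, +4.2 kcal/mol. Among the 186 steps of its class computed alike the median move is +4.7 kcal/mol; between +2.8 kcal/mol and +6.3 kcal/mol lie eight of ten: this step lies inside that span. In eight of ten or more of these steps the class's median, added to the barrier at B3LYP-D3(BJ)/def2-SVP, gave the barrier at ωB97M-V/def2-TZVP to within 1.9 kcal/mol: on a next step of the class computed alike allow for that much. For this step too the sum came within the allowance: 10.5 kcal/mol, 0.5 kcal/mol from its barrier at ωB97M-V/def2-TZVP; without the median added the miss is 4.2 kcal/mol; this step is one of the 186 steps counted.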